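Both reactions start from the same alcohol, `CCCCO`, and both run through the same bond changes at the same named atoms. Drawn for the 1,3-dioxolan-2-yl member, the step is `CCC[CH2:8][OH:2].C1COC([CH:7]=[O:3])O1>>CCC[CH:8]=[O:2].C1COC([CH2:7][OH:3])O1`. H8-C8 and O2-H2 break, H8-C7 and H2-O3 form, C8-O2 rises to a double bond and C7-O3 drops to a single bond. The alcohol comes out as the aldehyde `CCCC=O`, and the aldehyde partner comes out as the alcohol `OCC1OCCO1`. Two hydrogens change hands, and that is the whole job.

The one thing altered is the group on C7. In one partner, `[O:3]=[CH:7]C1OCCO1`, C7 carries a five-membered ring that holds two oxygens, and the ring carbon between those oxygens is bonded to C7. In the other partner, `N#Cc1cccc([CH:7]=[O:3])c1`, C7 sits on a benzene ring with the cyano group meta to it. Either way, the group stands directly on an atom that gains a bond to hydrogen, right at the reacting centre.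

That leaves plain questions for anyone planning this swap. What does the change of group do to the barrier? What happens to the two hydrogens on their way across? Where does each reaction end?

Start with the barrier. Here the level is ωB97M-V/def2-TZVP//B3LYP-D3(BJ)/def2-SVP in the gas phase, energies are told in electronic energy and a barrier is measured from the separated molecules, save where something else is named. Going from the 3-cyanophenyl member to the 1,3-dioxolan-2-yl member lowers the barrier in electronic energy above the separated molecules at ωB97M-V/def2-TZVP//B3LYP-D3(BJ)/def2-SVP in the gas phase by 3.1 kcal/mol, from 26.5 kcal/mol to 23.4 kcal/mol.

Now the transition states, and for these the bond orders are of Wiberg's kind, in the IAO basis, at B3LYP-D3(BJ)/def2-SVP. Begin at C7, where the group sits. How far has H8-C7 come in each member, and how far has H8-C8 gone? The two members are about the same in the mean share of their change in bond order that the four forming and breaking bonds have made, the share of its change in bond order that H8-C7 has made, the share of its change in bond order that H8-C8 has made and the synchronicity, all at the transition state. For the hydrogen moving between the two carbons, at the transition state of the 1,3-dioxolan-2-yl member, H8-C8 and H8-C7 are about equally far along. Turning to the aryl partner, H8-C7, H2-O3, H8-C8 and O2-H2 are about equally far along at the transition state of the 3-cyanophenyl member.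

The other hydrogen, H2, moves between two oxygens, one atom away from the group on C7. How far has the new bond to O3 come? The share of its change in bond order that H2-O3 has made at the transition state of the 1,3-dioxolan-2-yl member, 44%, is smaller than that at the transition state of the 3-cyanophenyl member, 52%. And the old bond to O2? The share of its change in bond order that O2-H2 has made at the transition state of the 1,3-dioxolan-2-yl member, 44%, is smaller than that at the transition state of the 3-cyanophenyl member, 51%. Within the ring-bearing partner, H2-O3 and O2-H2 are about equally far along at the transition state of the 1,3-dioxolan-2-yl member. Where on the path does the saddle point stand? The transition state is central in both members.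

What about the end of the step? The reaction energy in electronic energy between the separate, relaxed molecules of the two sides at ωB97M-V/def2-TZVP//B3LYP-D3(BJ)/def2-SVP in the gas phase for the 3-cyanophenyl member, 0.6 kcal/mol, is higher than that for the 1,3-dioxolan-2-yl member, -7.8 kcal/mol.

Back at the barrier, the barrier in electronic energy above the separated molecules at B3LYP-D3(BJ)/def2-SVP in the gas phase for the 3-cyanophenyl member, 18.6 kcal/mol, is higher than that for the 1,3-dioxolan-2-yl member, 13.8 kcal/mol.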